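Start with the drawing, and with what you find next to the atoms that react: `COC(=O)[C@@]1(F)C[C@H:5]2[CH:8]=[CH:6][C@@H:7]1[C:9](=O)[O:2]2>>O=[C:9]=[O:2].COC(=O)[C@@]1(F)C[CH:5]=[CH:8][CH:6]=[CH:7]1`.

As drawn, from left to right, this step is a retro-Diels-Alder loss of carbon dioxide from the bicyclic adduct of a 2-pyrone and an alkene.

What do you see at the reacting atoms? C7 carries one hydrogen and is bonded to the carbonyl carbon C9, to the alkene carbon C6 and to a ring carbon that bears a fluorine and a methyl ester group. C5 also carries one hydrogen, and it is bonded to the oxygen O2, to the alkene carbon C8 and to a methylene group. C6 and C8 each carry one hydrogen and share the double bond of the reactant. The carbon ring of the reactant has six members, and C9 and O2 form the bridge across it.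

Which bonds break? You can name two: C7-C9 and C5-O2. What does that release? C9, O2 and the carbonyl oxygen make up carbon dioxide, and there O2-C9 rises to a double bond. In the ring, C7-C6 rises to a double bond, C8-C5 rises to a double bond, and C6-C8 drops to a single bond. The ring product is `COC(=O)[C@]1(F)[CH:7]=[CH:6][CH:8]=[CH:5]C1`, with its diene spanning C5 to C7.

Every barrier is taken from the reactant at its lowest located minimum; a solvent model enters by single points alone, on the geometries optimised in the gas phase; barriers are told in electronic energy, at B3LYP-D3(BJ)/def2-SVP.

This step has a barrier of 30.6 kcal/mol in the gas phase and one of 29.7 kcal/mol in a conductor-like polarizable continuum model of toluene: the change of medium shifts the barrier by -0.9 kcal/mol.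

In the class as counted, 400 steps, the shifts centre on a median of -0.9 kcal/mol, with eight of ten inside -1.2 kcal/mol to -0.3 kcal/mol; this step is one of the counted; it lies within that span.

When a further step of the class is taken up, take 0.9 kcal/mol off its barrier in the gas phase to estimate the one in the conductor-like model of toluene; the margin on that is 0.6 kcal/mol, the span's greatest distance from the median; the margin tells how well the one medium's barrier can stand in for the other's, nothing on the continuum model's accuracy; at 0.6 kcal/mol the margin is over half of the median's 0.9 kcal/mol: the rule says which way the barrier shifts rather than how far.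

Put to this step, the rule gives 30.6 kcal/mol less 0.9 kcal/mol, or 29.7 kcal/mol: to the tenth the barrier computed in the conductor-like model of toluene; with nothing taken off the gap would be 0.9 kcal/mol.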